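What the forecaster could see: the structures, the bonds that change, the level, the medium and the question. What it could not see: any number from the calculation, whether energy, distance or bond order.

The reaction as drawn: `COC(=O)[N-:2][N+:5](C)=[CH2:8].FC(F)(F)[C:3]#[CH:6]>>COC(=O)[N:2]1[N:5](C)[CH2:8][CH:6]=[C:3]1C(F)(F)F`. The step drawn here, read from left to right, is a 1,3-dipolar cycloaddition of an azomethine imine to an alkyne. Partner A is `[CH2:8]=[N+:5](C)[N-:2]C(=O)OC`, which bears N2, N5 and C8, and partner B is `[CH:6]#[C:3]C(F)(F)F`, which bears C3 and C6.

Reading the drawing, slowly. In partner A, N2 carries the ester group and the formal negative charge. N5 is bonded to N2 and carries the formal positive charge, a methyl group and a double bond to the methylene end C8. In partner B, C3 carries the trifluoromethyl group and shares a triple bond with the terminal carbon C6. C8-C6 forms and N2-C3 forms. C8-N5 drops to a single bond, and C6-C3 drops to a double bond. The product is a five-membered ring.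

Now the forecast, from those structures alone. The forecaster judged the carbon-to-carbon bond C8-C6 to be the electronically favored one and expected it to be the more advanced of the two at the transition state. The forecaster reasoned that N2-C3 should trail it. The nitrogen lone pair would be delocalized into the ester group, and C3 would be shielded by the trifluoromethyl group. For the barrier, the forecaster thought both partners fairly stable. It reasoned that partner B would have to bend at both ends and that the ester group should stabilize partner A. It expected a further entropic cost from tightening the pair. From these costs the forecaster inferred a figure for the barrier above the complex of the two partners. The forecaster concluded that the transition state would be central, with both new bonds still long against their final values and partner B only partly bent.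

Now the calculation. The path runs in one stage, and the saddle point has a single imaginary frequency of 303i cm-1. Of the stretching of the two forming bonds in the imaginary mode, C8-C6 makes up 77%.

Distances next, one contact at a time. The carbon-carbon contact in the optimised structure comes out as C8-C6 measuring 2.29 Å at the transition state. The forecast of 2.15 Å for C8-C6 proved 0.14 Å too short, which counts as a hit. The nitrogen-carbon contact in the same structure has N2-C3 measuring 2.33 Å. On that distance, the forecast of 2.45 Å for N2-C3 proved 0.12 Å too long, which counts as a hit. For scale, the ring in the product has C8-C6 measuring 1.51 Å at the product end of the path and N2-C3 measuring 1.41 Å.

A convention to keep in mind from here on: charges are IAO charges and bond orders are Wiberg bond orders in the IAO basis, at B3LYP-D3(BJ)/def2-SVP. The two new bonds appear in the saddle point with C8-C6 with a bond order of 0.27 at the transition state and N2-C3 with a bond order of 0.22. The two drawn multiple bonds stand at C8-N5 with a bond order of 1.46 and C6-C3 with a bond order of 2.58. Put as progress, C8-C6 has covered 26% of the way to its product bond order, and N2-C3 has covered 20% of the way to its product bond order. The two forming bonds have made 23% of their change in bond order on average. The blind forecast that the transition state would be central does not hold: this is an early transition state.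

What about charge moving between the partners? In the calculation, partner A has given up 0.10 e of charge at the transition state, and partner B has taken up 0.10 e of charge at the transition state. Atom by atom, C6 starts from a charge of -0.15 e on C6 at the reactant end of the path and reaches a charge of -0.21 e on C6 at the transition state. Its new partner C8 starts from a charge of -0.21 e on C8 at the reactant end of the path and reaches a charge of -0.16 e on C8 at the transition state.

Energies now, and the convention for them: unless something else is named, an energy here is a free energy (low modes after Grimme, 1 atm) at ωB97M-V/def2-TZVP on geometries from B3LYP-D3(BJ)/def2-SVP in the gas phase and a barrier is counted from the complex of the two partners. On the orbital side, partner A brings the HOMO of partner A at -6.0 eV at B3LYP-D3(BJ)/def2-SVP and partner B brings the LUMO of partner B at -0.3 eV at B3LYP-D3(BJ)/def2-SVP. The gap from the HOMO of partner A to the LUMO of partner B at B3LYP-D3(BJ)/def2-SVP, 5.7 eV, is smaller than the gap from the HOMO of partner B to the LUMO of partner A at B3LYP-D3(BJ)/def2-SVP, 7.3 eV.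

What does it cost to bring the two partners into shape? The electronic distortion energy of partner B at B3LYP-D3(BJ)/def2-SVP in the gas phase, 8.9 kcal/mol, is larger than that of partner A, 6.2 kcal/mol. Against that distortion stands an electronic interaction energy of -15.9 kcal/mol between the two distorted partners at the transition state at B3LYP-D3(BJ)/def2-SVP in the gas phase.

Across the whole step the calculation gives a reaction energy of -59.2 kcal/mol at ωB97M-V/def2-TZVP//B3LYP-D3(BJ)/def2-SVP in the gas phase, in free energy (low modes after Grimme, 1 atm), between the minima at the two ends of the path.

Last comes the climb to the saddle point, with a barrier of 10.0 kcal/mol at ωB97M-V/def2-TZVP//B3LYP-D3(BJ)/def2-SVP in the gas phase, in free energy (low modes after Grimme, 1 atm), above the complex of the two partners. The blind forecast of 21.0 kcal/mol for the barrier in free energy (low modes after Grimme, 1 atm) above the complex of the two partners at ωB97M-V/def2-TZVP//B3LYP-D3(BJ)/def2-SVP in the gas phase proved 11.0 kcal/mol too high.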